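`CC(=O)/[CH:3]=[N+:8](/C)[O-:7].C1CC1[C:4]#[CH:5]>>CC(=O)[C@@H:3]1[N:8](C)[O:7][CH:5]=[C:4]1C1CC1`

`CC(=O)/[CH:3]=[N+:8](/C)[O-:7].CO[C:4]#[CH:5]>>CO[C:4]1=[CH:5][O:7][N:8](C)[C@@H:3]1C(C)=O`

Taken from left to right as drawn, each of the two reactions is a 1,3-dipolar cycloaddition of a nitrone to an alkyne.

Both reactions start from the same nitrone, in which C3 and N8 share a double bond, N8 carries the positive charge and O7 the negative one. The alkyne beside it is where the left-hand sides part ways, though in each of them a triple bond joins C4 to C5, and C5 is the end carbon with its hydrogen. On the right-hand side of each reaction stands a single molecule built around a ring of five atoms: C3, N8, O7, C5 and C4. That ring has two bonds the left-hand side lacks, C3-C4 and O7-C5. C3-N8 drops to a single bond, C4-C5 drops to a double bond, and the charges on N8 and O7 are gone. The one group changed is the substituent on C4: a three-membered carbon ring in the cyclopropyl member, and a methoxy group, attached through its oxygen, in the methoxy member. It sits directly on C4 on both sides of each reaction, on an alkyne carbon at the left and on a ring carbon at the right, and C4 is an atom whose bonds change.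

The four numbers rest on the structures optimised at B3LYP-D3(BJ)/def2-SVP; gas phase and electronic energy are common to the four reaction energies; both reaction energies are defined alike: the difference between the separate, relaxed molecules of the two sides, with the left-hand side subtracted; two reaction energies within 1.0 kcal/mol of each other are too close to call; otherwise the more negative one is named as the lower.

The cyclopropyl member has a reaction energy of -46.3 kcal/mol at B3LYP-D3(BJ)/def2-SVP, the methoxy member one of -49.7 kcal/mol; the two differ by 3.4 kcal/mol, with the methoxy member the lower.

At ωB97M-V/def2-TZVP the reaction energy of the cyclopropyl member is -48.8 kcal/mol and that of the methoxy member -52.9 kcal/mol; the methoxy member's reaction energy is the lower of the two, by 4.1 kcal/mol.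

The difference, the methoxy member's reaction energy less the cyclopropyl member's, is what a formal exchange would cost or give: the methoxy member's reaction forwards together with the cyclopropyl member's backwards.

The cyclopropyl member's reaction energy shifts by -2.5 kcal/mol between B3LYP-D3(BJ)/def2-SVP and ωB97M-V/def2-TZVP; the methoxy member's shifts by -3.2 kcal/mol; the difference reads -3.4 kcal/mol at B3LYP-D3(BJ)/def2-SVP and -4.1 kcal/mol at ωB97M-V/def2-TZVP and so changes by 0.7 kcal/mol.

From 451 reactions of this class 474 pairs were formed and counted: one reaction energy shifts by 1.0 kcal/mol and a pair's difference by 0.7 kcal/mol (median sizes); in eight pairs out of ten the difference changes by 1.9 kcal/mol at most; of 310 pairs with a lower member at B3LYP-D3(BJ)/def2-SVP, that member is still the lower at ωB97M-V/def2-TZVP in 280, the other one in 1, and the call is too close in 29; the pairs counted for the class include this pair.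

In the case of one more pair from this class, no correction is applied: the difference at B3LYP-D3(BJ)/def2-SVP is taken over at ωB97M-V/def2-TZVP, and eight times out of ten that misses by 1.9 kcal/mol or less; of the 310 ranked pairs the ranking survives in 280; one reaction energy alone shifts by 1.0 kcal/mol in the median, more than the 0.7 kcal/mol of a difference but short of double; the 1.9 kcal/mol reflects how the differences scatter, not how accurate either level is.

Held against that rule, this pair's difference changes by 0.7 kcal/mol, within the rule's 1.9 kcal/mol; and the methoxy member keeps the lower reaction energy from B3LYP-D3(BJ)/def2-SVP to ωB97M-V/def2-TZVP.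

How often such an estimate holds was counted on some computed cases of the class; for further cases it may hold less often.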